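`C=[C:5](/[N:2]=[C:1](/C)N)[N:3](C)C`

The ring in which the bonds change holds four atoms at the saddle point, C1, N2, C5 and N3, and the step is `C=[C:5](/[N:2]=[C:1](/C)N)[N:3](C)C>>C=[C:5]=[N:2][C:1](C)(N)[N:3](C)C`. On the left, C5 carries a methylene end and the dimethylamino group of N3, and it is joined to N2, which is double-bonded to C1. C1 also bears a methyl group and an amino group. On the right, the dimethylamino group stands on C1, and C5 lies between the methylene end and N2, with a double bond to each. In the same step, N3-C1 forms and N3-C5 breaks, C1-N2 drops to a single bond and C5-N2 rises to a double bond.

This saddle point and the minima on both sides were optimised at B3LYP-D3(BJ)/def2-SVP in the gas phase. Every other level named below is a single point on those geometries. How high is the barrier at the level of the geometries? The level is B3LYP-D3(BJ)/def2-SVP in the gas phase and the energies are given in electronic energy, unless something else is named; a barrier is counted from the minimum at the reactant end of the path. For the transfer of the dimethylamino group from C5 to C1, the calculation finds a barrier of 57.4 kcal/mol in electronic energy above the minimum at the reactant end of the path at B3LYP-D3(BJ)/def2-SVP in the gas phase.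

What do B3LYP/def2-SVP, M06-2X/def2-TZVP and ωB97M-V/def2-TZVP give, taken in that order? The first of the three single points comes to a barrier of 60.0 kcal/mol in electronic energy above the minimum at the reactant end of the path at B3LYP/def2-SVP//B3LYP-D3(BJ)/def2-SVP in the gas phase. Next stands a barrier of 55.7 kcal/mol in electronic energy above the minimum at the reactant end of the path at M06-2X/def2-TZVP//B3LYP-D3(BJ)/def2-SVP in the gas phase. The last single point returns a barrier of 54.3 kcal/mol in electronic energy above the minimum at the reactant end of the path at ωB97M-V/def2-TZVP//B3LYP-D3(BJ)/def2-SVP in the gas phase.

Now the reaction energies: what separates the two ends of the path at each of these levels? The optimisation level itself assigns the step a reaction energy of 25.7 kcal/mol in electronic energy between the minima at the two ends of the path at B3LYP-D3(BJ)/def2-SVP in the gas phase. The first single point gives a reaction energy of 27.0 kcal/mol in electronic energy between the minima at the two ends of the path at B3LYP/def2-SVP//B3LYP-D3(BJ)/def2-SVP in the gas phase. The second gives a reaction energy of 21.9 kcal/mol in electronic energy between the minima at the two ends of the path at M06-2X/def2-TZVP//B3LYP-D3(BJ)/def2-SVP in the gas phase. The third gives a reaction energy of 22.1 kcal/mol in electronic energy between the minima at the two ends of the path at ωB97M-V/def2-TZVP//B3LYP-D3(BJ)/def2-SVP in the gas phase.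

How far does each barrier lie from the one at B3LYP-D3(BJ)/def2-SVP? The three shifts come in the same order as the barriers. In electronic energy in the gas phase, the change from B3LYP-D3(BJ)/def2-SVP to B3LYP/def2-SVP//B3LYP-D3(BJ)/def2-SVP raises the barrier, counted from the minimum at the reactant end of the path, by 2.6 kcal/mol. For the second single point, in electronic energy in the gas phase, the change from B3LYP-D3(BJ)/def2-SVP to M06-2X/def2-TZVP//B3LYP-D3(BJ)/def2-SVP lowers the barrier, counted from the minimum at the reactant end of the path, by 1.6 kcal/mol. For the third, in electronic energy in the gas phase, the change from B3LYP-D3(BJ)/def2-SVP to ωB97M-V/def2-TZVP//B3LYP-D3(BJ)/def2-SVP lowers the barrier, counted from the minimum at the reactant end of the path, by 3.1 kcal/mol.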